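Which bonds have to be made and broken, and between which labelled atoms, in `COC(=O)[CH:2]=[N+:7]=[N-:6].COC(=O)[C:8]#[N:4]>>COC(=O)[C@H:2]1[N:7]=[N:6][N:4]=[C:8]1C(=O)OC`? The step drawn here, read from left to right, is a 1,3-dipolar cycloaddition of a diazo compound to a nitrile.

The bonds to be made are C2-C8 and N6-N4. No pair of atoms bonded on the left side comes apart, yet C2-N7 drops to a single bond and C8-N4 drops to a double bond. The left side holds two molecules. The diazo compound `COC(=O)[CH:2]=[N+:7]=[N-:6]` has C2 bearing one hydrogen and a methyl ester group; C2 is double-bonded to N7, which has a formal positive charge and is double-bonded to the terminal N6, which has a formal negative charge. The nitrile `COC(=O)[C:8]#[N:4]` has C8 triple-bonded to N4, and C8 bears the second methyl ester group. The right side holds one neutral molecule, `COC(=O)[C:8]1=[N:4][N:6]=[N:7][C@@H:2]1C(=O)OC`, a five-membered ring that runs C2, N7, N6, N4, C8 and back to C2. In it, C2 is a stereocentre, drawn as one enantiomer, with a hydrogen, an ester group, N7 and C8 as its four neighbours. C8 bears the other ester group and is bonded to C2 and N4. N4 has no substituent beyond its two ring neighbours.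

Each reaction energy is taken between the separate, relaxed molecules of the two sides; both levels are run on one set of geometries, from B3LYP-D3(BJ)/def2-SVP; all energies are electronic energies in the gas phase. This step's reaction energy is -1.2 kcal/mol at B3LYP/def2-SVP and -7.3 kcal/mol at B3LYP-D3(BJ)/def2-SVP; the shift is -6.1 kcal/mol. In this class, with 63 steps counted, the median shift is -6.5 kcal/mol and eight of ten fall between -8.5 kcal/mol and -5.0 kcal/mol; among those counted, this step lies inside that span. Given a further step of the class, take 6.5 kcal/mol off its reaction energy at B3LYP/def2-SVP to estimate the one at B3LYP-D3(BJ)/def2-SVP, with a margin of 2.0 kcal/mol, that span's farthest reach from its median; what the margin covers is the shift's spread among the counted steps, not the error of either level. This step by the rule: -1.2 kcal/mol less 6.5 kcal/mol comes to -7.7 kcal/mol; at B3LYP-D3(BJ)/def2-SVP the calculation gives -7.3 kcal/mol, 0.4 kcal/mol away, inside the margin.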